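Which molecules stand on the two sides of `CC[C@@H:3](C)[C:9](=O)[N:7]=[N+:5]=[N-:1]>>CC[C@@H:3](C)[N:7]=[C:9]=O.[N:5]#[N:1]`, and which bonds between the labelled atoms are new and which are gone?

As drawn, from left to right, this step is a Curtius rearrangement.

A sec-butyl group sits on the carbonyl carbon C9 through its stereocentre C3, and an azide chain sits on the same carbon through N7, running on to N5 and N1. The reactant is an acyl azide, a single molecule with a formal plus charge on N5 and a formal minus charge on N1. The product side holds two molecules, neither with a formal charge. One is an isocyanate, in which C3 is bonded to N7 and N7 to C9. The other is dinitrogen, made up of N5 and N1. C3-N7 is the new bond. C3-C9 breaks, and N7-N5 breaks as well, which sets N5 and N1 free of the chain. C9-N7, single in the acyl azide, rises to a double bond. N5-N1, double in the azide chain, rises to a triple bond. At C3 the partner C9 is replaced by N7, and at N7 the partner N5 is replaced by C3.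

The two reaction energies told here are taken between the separate, relaxed molecules of the two sides, as the product side's energy less the reactant side's; everything here is at B3LYP-D3(BJ)/def2-SVP in the gas phase, the geometries and harmonic frequencies too; throughout this class one molecule becomes two; 298.15 K, every species an ideal gas at 1 atm. In electronic energy the reaction energy is -45.1 kcal/mol, in free energy -57.8 kcal/mol: this step's correction comes to -12.7 kcal/mol. One molecule ends as two, so vibration has turned into free motion: the entropy term alone comes to -11.1 kcal/mol; zero-point energy and thermal enthalpy make up the other -1.6 kcal/mol of the correction. Over all 8,144 computed steps in which one molecule becomes two, whatever their class, none larger than 24 non-hydrogen atoms, the corrections centre on a median of -15.1 kcal/mol, with four in five between -17.1 kcal/mol and -13.3 kcal/mol; without a class to go by, the estimate is the electronic reaction energy less 15.1 kcal/mol, give or take 2.0 kcal/mol. That margin comes from the steps counted, most of which lose a small molecule, and does not hold for every class: many steps that split a molecule take off about 18 kcal/mol. Set apart as this class, 224 counted steps show a median correction of -12.7 kcal/mol, with -13.3 kcal/mol to -12.0 kcal/mol for four in five; this step lies inside that range. With the class known, take 12.7 kcal/mol off a further step's electronic reaction energy to get the one in free energy, with a margin of 0.7 kcal/mol, that range's farthest reach from its median; what the margin covers is the correction's spread, not the error of a reaction energy. For this step the count of molecules alone leads to -60.2 kcal/mol, the calculation to -57.8 kcal/mol: a gap of 2.4 kcal/mol, outside the count's margin of 2.0 kcal/mol. The class's rule on this step: -45.1 kcal/mol less 12.7 kcal/mol gives -57.8 kcal/mol, which is the computed value to the tenth; on this step the class's rule is the closer of the two. B3LYP-D3(BJ)/def2-SVP puts this step's electronic reaction energy too high: on the same geometries ωB97M-V/def2-TZVP gives -53.9 kcal/mol.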